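The groups stand plainly in `O=[S:1]1(=O)[CH2:6][C:4](Cl)=[C:3](C2CCC2)[CH2:2]1>>O=[S:1]=O.Cl[C:4](=[CH2:6])[C:3](C1CCC1)=[CH2:2]`: a chlorine sits on C4 and a cyclobutyl ring on C3, and these two carbons share the one carbon-carbon double bond of the starting molecule. That molecule is a cyclic sulfone, a five-membered ring of one sulfur and four carbons. Beside the double bond lie two methylene groups, C6 joined to C4 and C2 joined to C3, and each carries hydrogens as its only substituents. Both methylene carbons are bonded to S1, and S1 carries two doubly bonded oxygens. In this step the ring comes apart at the sulfur: C6-S1 breaks and C2-S1 breaks. S1 leaves with its two oxygens as sulfur dioxide, a molecule of its own. The four ring carbons remain as an open chain, a conjugated diene. In that chain C6-C4 rises to a double bond and C3-C2 rises to a double bond, while C4-C3 drops to a single bond. C6 and C2 are now the two ends of the chain, each a terminal methylene carbon with its sulfur bond gone.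

The numbers of 34 reactions of our own computing, each, as drawn, a cheletropic loss of sulfur dioxide from a 3-sulfolene to a diene, stand together on a card (a summary in numbers, counted over reactions of one class) of this reaction's class; without exception they start from a 3,4-disubstituted 3-sulfolene with a chloro, methoxy, methoxycarbonyl or trifluoromethyl group on a double-bond carbon of the ring; they have 9 to 13 non-hydrogen atoms in all. Among the card's reactions the group on the other double-bond carbon changes. The setting: electronic energy, ωB97M-V/def2-TZVP//B3LYP-D3(BJ)/def2-SVP, the gas phase; a barrier is measured from the minimum at the reactant end of the path. The card's barriers have a median of 33.9 kcal/mol; eight of ten lie between 30.8 kcal/mol and 35.3 kcal/mol. The card checks itself: one member is left out and estimated by the median of the rest, and so each in turn; the mean miss is 1.7 kcal/mol, and 68% of the members are met within two kcal/mol. Without this reaction in the count the card's median, its estimate, is 33.7 kcal/mol. This reaction's calculated barrier is 35.1 kcal/mol. Of the card's barriers eight in ten fill a range, and this one lies inside it. Estimate and calculation lie 1.4 kcal/mol apart, the estimate too low; on the mean the card errs by 1.7 kcal/mol, so this miss is about as large. The card tells the two breaking bonds by their length: in each of its reactions the shorter one and the longer one; at the saddle point, the shorter breaking bond (C2-S1 here): between 2.07 Å and 2.23 Å in eight of ten of the card's reactions, 2.19 Å by the card's estimate, 2.20 Å in the calculation; the longer breaking bond (C6-S1 here): between 2.36 Å and 2.42 Å in eight of ten of the card's reactions, 2.40 Å by the card's estimate, 2.41 Å in the calculation.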